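Which bonds, named by their atom labels, have to be made and broken in `C[C:2]1=[CH:3][CH2:5][CH2:8][CH:9]=[C:11]1c1cccnc1.Cl[C:6]#[CH:12]>>C[c:2]1[cH:3][cH:5][cH:8][cH:9][c:11]1-c1cccnc1.Cl[CH:6]=[CH2:12]`, and what does each molecule become?

The step drawn here, read from left to right, is a transfer of two hydrogens from a cyclohexadiene to an alkyne, drawn as one step.

H5-C12 and H8-C6 are the new bonds; H5-C5 and C8-H8 are the bonds that are lost. The cyclohexadiene `C[C:2]1=[CH:3][CH2:5][CH2:8][CH:9]=[C:11]1c1cccnc1` is a six-membered carbon ring with two double bonds, and the single bond between those double bonds joins the two ring carbons that carry substituents. By label, C2-C3 and C9-C11 are drawn double, C2 bears a methyl group, and C11 bears a pyridine ring, attached through a carbon that is separated from the nitrogen by one ring carbon. The remaining ring carbons, C5 and C8, are bonded to each other, and each carries two hydrogens. The alkyne `[CH:12]#[C:6]Cl` has a chlorine on C6 and a hydrogen on C12, with a triple bond between these two carbons. H5 passes from C5 to C12, and H8 passes from C8 to C6. C5 and C8 each end with one hydrogen in the product `C[c:2]1[cH:3][cH:5][cH:8][cH:9][c:11]1-c1cccnc1`, a benzene ring with the methyl group on C2 and the pyridine ring on the neighbouring C11. In that ring C5-C3, C5-C8, C8-C9 and C11-C2 gain double-bond character, while C2-C3 and C9-C11 give up their drawn double bonds. The other product, `[CH2:12]=[CH:6]Cl`, is chloroethene: C6 carries the chlorine and the former H8, C12 carries its original hydrogen and the former H5, and C12-C6 is now a double bond.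

Electronic energies in the gas phase are used throughout; reaction energies are differences between the separate, relaxed molecules of the two sides; one set of geometries, optimised at B3LYP-D3(BJ)/def2-SVP, serves both levels.

At B3LYP-D3(BJ)/def2-SVP this step's reaction energy is -60.4 kcal/mol; at B3LYP-D3(BJ)/def2-TZVP it is -59.7 kcal/mol; the shift is +0.7 kcal/mol.

For this class (46 counted steps), the shift has its median at +0.9 kcal/mol; +0.6 kcal/mol to +1.4 kcal/mol holds eight of ten; this step, one of those counted, lies inside that span.

As to a further step of the class, its reaction energy at B3LYP-D3(BJ)/def2-SVP plus 0.9 kcal/mol stands for the one at B3LYP-D3(BJ)/def2-TZVP, allowing 0.5 kcal/mol, that span's farthest reach from its median; that margin is on the change of level alone; the margin, 0.5 kcal/mol, is more than half of the median's 0.9 kcal/mol: the rule tells which way the reaction energy shifts rather than by how much.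

This step by the rule: -60.4 kcal/mol plus 0.9 kcal/mol comes to -59.5 kcal/mol, against -59.7 kcal/mol at B3LYP-D3(BJ)/def2-TZVP; the difference, 0.2 kcal/mol, is inside the margin; the rule aside, 0.7 kcal/mol separates the value at B3LYP-D3(BJ)/def2-SVP from the value at B3LYP-D3(BJ)/def2-TZVP.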